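The bonds to be made and broken stand in the drawing: `Br[C:4](=[CH2:7])[CH:2]=[O:1].C/[CH:6]=[CH:9]/Sc1ccccc1>>C[C@@H:6]1[CH2:7][C:4](Br)=[CH:2][O:1][C@H:9]1Sc1ccccc1`. Two bonds form, C7-C6 and O1-C9, and these tie the two molecules together. Around them the drawn bonds shift: C7-C4, C2-O1 and C6-C9 each drop to a single bond, and C4-C2 rises to a double bond. In the product the bromine stays on C4, the methyl group stands on C6 and the phenylthio group stands on C9, next to the ring oxygen O1, all in a six-membered ring.

The step drawn here, read from left to right, is a hetero-Diels-Alder reaction of a heterodiene with an alkene. The group on the alkene carbon without the donor sits under the heterodiene's two inner atoms, and the donor group on the alkene points away from them.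

The structures behind everything here come from B3LYP-D3(BJ)/def2-SVP: the saddle point and the minima on both sides were optimised with it, and every other level below is a single point on those same geometries. The saddle point is endo, and its reacting atoms form a ring of six atoms.

A synthetic chemist wants two plain things from this. How high is the barrier to joining the two molecules, and how much energy does the step release? And how far does each number differ from one level to the next?

The setting, unless another is named: electronic energy, B3LYP-D3(BJ)/def2-SVP, the gas phase, with a barrier measured from the separated molecules. Starting with the geometry's own level, the calculation arrives at an 8.6 kcal/mol barrier at B3LYP-D3(BJ)/def2-SVP in the gas phase, in electronic energy, above the separated molecules. For the way from the two molecules to the ring, the same level brings a reaction energy of -33.2 kcal/mol at B3LYP-D3(BJ)/def2-SVP in the gas phase, in electronic energy, between the separate, relaxed molecules of the two sides.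

Now the basis set changes and the functional stays. Those single points assign the saddle point a 13.3 kcal/mol barrier at B3LYP-D3(BJ)/def2-TZVP//B3LYP-D3(BJ)/def2-SVP in the gas phase, in electronic energy, above the separated molecules. The ring product lies at a reaction energy of -24.8 kcal/mol at B3LYP-D3(BJ)/def2-TZVP//B3LYP-D3(BJ)/def2-SVP in the gas phase, in electronic energy, between the separate, relaxed molecules of the two sides. What is the shift against the starting level? From B3LYP-D3(BJ)/def2-SVP to B3LYP-D3(BJ)/def2-TZVP//B3LYP-D3(BJ)/def2-SVP the barrier, counted from the separated molecules, rises by 4.7 kcal/mol; both barriers are in electronic energy in the gas phase.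

Next the basis set stays and a second functional comes in. This pairing has an 11.0 kcal/mol barrier at PBE0-D3(BJ)/def2-TZVP//B3LYP-D3(BJ)/def2-SVP in the gas phase, in electronic energy, above the separated molecules. For the step as a whole it brings a reaction energy of -34.7 kcal/mol at PBE0-D3(BJ)/def2-TZVP//B3LYP-D3(BJ)/def2-SVP in the gas phase, in electronic energy, between the separate, relaxed molecules of the two sides. And the shift this time? From B3LYP-D3(BJ)/def2-SVP to PBE0-D3(BJ)/def2-TZVP//B3LYP-D3(BJ)/def2-SVP the barrier, counted from the separated molecules, rises by 2.4 kcal/mol; both barriers are in electronic energy in the gas phase.

A third functional, on that same basis set, closes the series. With it the calculation arrives at an 18.1 kcal/mol barrier at ωB97M-V/def2-TZVP//B3LYP-D3(BJ)/def2-SVP in the gas phase, in electronic energy, above the separated molecules. The ring product lies at a reaction energy of -32.3 kcal/mol at ωB97M-V/def2-TZVP//B3LYP-D3(BJ)/def2-SVP in the gas phase, in electronic energy, between the separate, relaxed molecules of the two sides. One shift remains to be read. From B3LYP-D3(BJ)/def2-SVP to ωB97M-V/def2-TZVP//B3LYP-D3(BJ)/def2-SVP the barrier, counted from the separated molecules, rises by 9.5 kcal/mol; both barriers are in electronic energy in the gas phase.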